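`CN(N)[C:7](N)([C-:9]=[NH2+:8])[O:2]C`

As drawn, C7 is a saturated carbon with four different substituents: the methoxy group through O2, an amino group, a nitrogen that carries a methyl group and an amino group, and C9. Its neighbour C9 has a formal negative charge and is bonded only to C7 and N8, while N8 has a formal positive charge, two hydrogens and a double bond to C9. The step, with labels on the reacting atoms, is `CN(N)[C:7](N)([C-:9]=[NH2+:8])[O:2]C>>CN(N)/[C:7](N)=[C:9](\[O:2]C)[NH2:8]`. Reading the two sides against each other, C9-O2 forms and C7-O2 breaks, so the methoxy group passes from C7 to its neighbour. C9-N8 drops to a single bond, C9-C7 rises to a double bond, and both formal charges disappear. The amino group and the substituted nitrogen stay on C7. The saddle point and the minima on both sides were optimised at B3LYP-D3(BJ)/def2-SVP. At the saddle point, C7, C9 and O2 form a three-membered ring, and C9-N8 lies outside it. Every other level below is a single point on those geometries. How high is the barrier for the passage of the methoxy group, and what reaction energy goes with it? How far do these two numbers differ from one level to another? The level is B3LYP-D3(BJ)/def2-SVP in the gas phase and the energies are given in electronic energy, unless something else is named; a barrier is counted from the minimum at the reactant end of the path. The calculation finds an 18.0 kcal/mol barrier in electronic energy above the minimum at the reactant end of the path at B3LYP-D3(BJ)/def2-SVP in the gas phase. For the step as a whole there is a -27.2 kcal/mol reaction energy in electronic energy between the minima at the two ends of the path at B3LYP-D3(BJ)/def2-SVP in the gas phase. The first single point keeps the basis set of the optimisation. Its result for the climb is a 17.5 kcal/mol barrier in electronic energy above the minimum at the reactant end of the path at B3LYP/def2-SVP//B3LYP-D3(BJ)/def2-SVP in the gas phase. For the whole step it yields a -27.9 kcal/mol reaction energy in electronic energy between the minima at the two ends of the path at B3LYP/def2-SVP//B3LYP-D3(BJ)/def2-SVP in the gas phase. Going from B3LYP-D3(BJ)/def2-SVP to B3LYP/def2-SVP//B3LYP-D3(BJ)/def2-SVP, in electronic energy in the gas phase, moves the barrier, counted from the minimum at the reactant end of the path, by 0.5 kcal/mol, which counts as about the same. Two further single points use a different basis set. The first of them puts the climb at a 23.2 kcal/mol barrier in electronic energy above the minimum at the reactant end of the path at M06-2X/def2-TZVP//B3LYP-D3(BJ)/def2-SVP in the gas phase. The step as a whole comes out with a -28.2 kcal/mol reaction energy in electronic energy between the minima at the two ends of the path at M06-2X/def2-TZVP//B3LYP-D3(BJ)/def2-SVP in the gas phase. Going from B3LYP-D3(BJ)/def2-SVP to M06-2X/def2-TZVP//B3LYP-D3(BJ)/def2-SVP, in electronic energy in the gas phase, raises the barrier, counted from the minimum at the reactant end of the path, by 5.2 kcal/mol. One single point remains. Here the climb amounts to a 21.8 kcal/mol barrier in electronic energy above the minimum at the reactant end of the path at ωB97M-V/def2-TZVP//B3LYP-D3(BJ)/def2-SVP in the gas phase. The two ends of the path are separated by a -25.2 kcal/mol reaction energy in electronic energy between the minima at the two ends of the path at ωB97M-V/def2-TZVP//B3LYP-D3(BJ)/def2-SVP in the gas phase. Going from B3LYP-D3(BJ)/def2-SVP to ωB97M-V/def2-TZVP//B3LYP-D3(BJ)/def2-SVP, in electronic energy in the gas phase, raises the barrier, counted from the minimum at the reactant end of the path, by 3.8 kcal/mol.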